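`O=c1o[cH:4][c:6](C(F)(F)F)[cH:1][cH:7]1.COB(OC)[C:9]#[CH:3]>>COB(OC)[C:9]1=[CH:3][C@@H:7]2C(=O)O[C@H:4]1[C:6](C(F)(F)F)=[CH:1]2`

`O=c1o[cH:4][c:6](C(F)(F)F)[cH:1][cH:7]1.CC(C)(C)[C:9]#[CH:3]>>CC(C)(C)[C:9]1=[CH:3][C@H:7]2C(=O)O[C@@H:4]1[C:6](C(F)(F)F)=[CH:1]2`

The two reactions drawn here belong to one class: read from left to right, each is a Diels-Alder reaction of a 2-pyrone with an alkyne.

The two reactions differ at one position: C9 of the alkyne carries a dimethoxyboryl group in the dimethoxyboryl member and a tert-butyl group in the tert-butyl member. The other reactant is the same in both members, a six-membered lactone ring. Its carbonyl carbon is bonded to the ring oxygen and to C7, the ring oxygen is bonded to C4, and the carbon chain C7, C1, C6, C4 closes the ring. A trifluoromethyl group stands on C6. Drawn with localised bonds, the ring has double bonds at C7-C1 and C6-C4 and a single bond at C1-C6, so these four carbons make up the diene. The alkyne is terminal: C3 bears a hydrogen, and C3-C9 is the triple bond. In both members two bonds form, C7-C3 and C4-C9, and no bond breaks. C3-C9 drops to a double bond, C7-C1 and C6-C4 each drop to a single bond, and C1-C6 rises to a double bond. The changed group thus stands on an atom that gains a bond, C9, the partner of C4. Each product is a bicyclic lactone with C7 and C4 as bridgeheads. Three bridges link them: the carbonyl carbon with the ring oxygen, the pair C1 and C6, and the pair C3 and C9, the two carbon bridges each holding a double bond.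

Every barrier below is an electronic energy in the gas phase; which barrier is the lower is said only for gaps over 1.0 kcal/mol; the zero of both barriers is the separated molecules; each structure is the one optimised at B3LYP-D3(BJ)/def2-SVP, whatever the level of its energy. At B3LYP-D3(BJ)/def2-SVP one finds a barrier of 14.3 kcal/mol for the dimethoxyboryl member and of 17.6 kcal/mol for the tert-butyl member; between the two lies a gap of 3.3 kcal/mol, the dimethoxyboryl member being the lower. The barriers at ωB97M-V/def2-TZVP are 19.8 kcal/mol for the dimethoxyboryl member and 22.6 kcal/mol for the tert-butyl member; between the two lies a gap of 2.8 kcal/mol, the dimethoxyboryl member being the lower. The change from B3LYP-D3(BJ)/def2-SVP to ωB97M-V/def2-TZVP moves the dimethoxyboryl member's barrier by +5.5 kcal/mol and the tert-butyl member's by +5.0 kcal/mol; the gap, the tert-butyl member's barrier less the dimethoxyboryl member's, goes from +3.3 kcal/mol to +2.8 kcal/mol: a move of 0.5 kcal/mol. For the 533 pairs counted in this class, which 315 reactions make up, barriers move by 4.6 kcal/mol in the median, gaps by 0.6 kcal/mol, each taken without its sign; in eight of ten pairs the gap moves by 1.4 kcal/mol at most; where the gap is called at B3LYP-D3(BJ)/def2-SVP, in 344 pairs, the order holds at ωB97M-V/def2-TZVP in 251, turns in 14 and is too close to call in 79; this pair is one of those counted. Where a further pair of the class comes in, the estimate of the gap at ωB97M-V/def2-TZVP is the gap at B3LYP-D3(BJ)/def2-SVP, to within 1.4 kcal/mol in eight cases of ten; a single barrier is another matter: its median move, 4.6 kcal/mol, is at least twice the gap's, 0.6 kcal/mol; these numbers are on the change of level alone, not on how true either level is. This pair's gap moves by 0.5 kcal/mol, within the allowance of 1.4 kcal/mol; the pair's order holds: the dimethoxyboryl member has the lower barrier at B3LYP-D3(BJ)/def2-SVP and at ωB97M-V/def2-TZVP.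

How often such an estimate holds was counted on some computed cases of the class; for further cases it may hold less often.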